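The question: which number is the barrier of the step `CCC[C:7]#[N+:6][S-:3].C[Se][CH:2]=[CH2:5]>>CCC[C:7]1=[N:6][S:3][C@H:2]([Se]C)[CH2:5]1`?

Two bonds have to be made, C7-C5 and S3-C2, and none has to be broken outright. C5-C2 drops to a single bond, and the triple bond C7-N6 drops to a double bond. C7 and S3 are the two ends of the reacting chain, with N6 between them, and C5 and C2 are the two carbons of the vinyl group. The product holds a five-membered ring. The propyl chain stays on C7, and the selenium with its methyl group stays on C2. As drawn, from left to right, this step is a 1,3-dipolar cycloaddition of a nitrile sulfide to an alkene.

Three things are open. From which starting point is the climb to the saddle point counted? How far does its height move when the same geometries meet another level? And how much energy lies between the two ends of the path?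

A convention has to come first: unless something else is named, an energy here is an electronic energy at ωB97M-V/def2-TZVP on geometries from B3LYP-D3(BJ)/def2-SVP in the gas phase, and a barrier is counted from the separated molecules. For this saddle point the calculation finds a barrier of 8.9 kcal/mol in electronic energy above the separated molecules at ωB97M-V/def2-TZVP//B3LYP-D3(BJ)/def2-SVP in the gas phase.

The separated molecules are one zero. From a second starting point the same saddle point carries a barrier of 16.3 kcal/mol in electronic energy above the complex of the two partners at ωB97M-V/def2-TZVP//B3LYP-D3(BJ)/def2-SVP in the gas phase. The gap between the two zeros also has a figure at the level that produced the geometries. Counted from the complex of the two partners the barrier in electronic energy at B3LYP-D3(BJ)/def2-SVP in the gas phase is 9.3 kcal/mol higher than counted from the separated molecules. Keep basis-set superposition in mind: with a double-zeta basis, partners that sit close use each other's basis functions, so the complex and the saddle point both come out a few kcal/mol too low relative to the separated molecules.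

Next comes the second question. The geometries stay fixed, and only the level that evaluates the energy changes. On the geometries optimised at B3LYP-D3(BJ)/def2-SVP, the saddle point's and those of the minima on both sides, the barrier in electronic energy above the separated molecules in the gas phase comes to 2.4 kcal/mol at B3LYP-D3(BJ)/def2-SVP, 12.0 kcal/mol at B3LYP/6-31G(d), 10.1 kcal/mol at ωB97X-D/def2-TZVP and 8.9 kcal/mol at ωB97M-V/def2-TZVP. Each value can also be read as a shift against the level of the geometries. Set against B3LYP-D3(BJ)/def2-SVP, B3LYP/6-31G(d)//B3LYP-D3(BJ)/def2-SVP raises the barrier, counted from the separated molecules, by 9.6 kcal/mol, both in electronic energy in the gas phase. Beside it stands a second shift: set against B3LYP-D3(BJ)/def2-SVP, ωB97X-D/def2-TZVP//B3LYP-D3(BJ)/def2-SVP raises the barrier, counted from the separated molecules, by 7.7 kcal/mol, both in electronic energy in the gas phase.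

The last question concerns the other end of the path, the product `CCCC1=NS[C@H]([Se]C)C1` with its new ring. The step has a -34.3 kcal/mol reaction energy in electronic energy between the minima at the two ends of the path at B3LYP-D3(BJ)/def2-SVP in the gas phase. The same step shows a -42.3 kcal/mol reaction energy in electronic energy between the minima at the two ends of the path at ωB97M-V/def2-TZVP//B3LYP-D3(BJ)/def2-SVP in the gas phase.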